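A: Begin with the groups beside the turning bond. In `COc1cc2nc(nc(N)c2cc1OC)N1C[CH2:4][N:2]([CH2:5]C1)[C:6](=[O:3])[C@@H:1]1Cc2c(cccc2)CN1`, molecule A, carbonyl carbon C6 holds O3 and ring carbon C1 of a tetrahydroisoquinoline, and C1 also bears that ring's nitrogen and a benzylic methylene. N2 belongs to a piperazine ring and carries the methylene groups C5 and C4.

B: Here is `C[C@H]([C@H]1CC[C@@H:8]2[C@@H](CC[CH2:9][N:7]2[C:13]([c:11]2[cH:10]ccc(c2)Cl)=[O:12])C1)C(Nc1ccc(cc1)F)=O`, molecule B. Carbonyl carbon C13 holds O12 and C11, an aromatic carbon of a chlorophenyl ring, with chlorine at a meta position and C10 at an ortho position. N7 belongs to a decahydroquinoline and carries C8, a ring-fusion methine, and C9, a methylene. Behind energies and coordinates stands OrbMol v2 (a neural network potential).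

A: What turns in each drawing?

B: The step, each time, is a rotation around the bond from carbon to nitrogen in a tertiary amide. In each, the nitrogen sits in a saturated ring and carries ring carbons on both sides of the axis.

A: The neighbours part ways here: C1 is a saturated carbon and C11 an aromatic carbon, and C5 and C4 are alike in kind while C8 and C9 are unlike.

B: The molecules differ in more than the groups beside the axis. The piperazine bears an aminoquinazoline with methoxy groups, and the decahydroquinoline bears a side chain ending in a fluoroanilide.

A: Take the piperazine amide first. The zero is the first minimum, with gas-phase electronic energy. Its turn meets a barrier of 16.2 kcal/mol for molecule A. One starting conformer of each molecule was followed. The step of molecule A ends 3.5 kcal/mol above its start. That leaves a return barrier of molecule A of 12.7 kcal/mol.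

B: C5 and C4 of molecule A trade places: C5 is on the side of O3 before the turn, C4 after the turn. The torsion O3-C6-N2-C5 of molecule A goes from about 10° before the turn to 68° at the saddle and to about 170° after the turn. The torsion O3-C6-N2-C4 of molecule A moves from about 160° through -60° at the transition state to about -10°. At the saddle point C5 and C4 of molecule A straddle the carbonyl plane and lean toward O3.

A: Now the bonds and the nitrogen. C6-N2 of molecule A reads 1.43 Å at the saddle point, against 1.37 Å before the turn and 1.36 Å after the turn. C6-O3 of molecule A goes from 1.22 Å before the turn to 1.20 Å at the saddle point and to 1.22 Å after the turn. C6-C1 of molecule A goes from 1.52 Å before the turn to 1.51 Å in the transition state and to 1.52 Å after the turn. At the transition state the angle sum at N2 of molecule A comes to about 340°; it is 354° before the turn and 360° after the turn.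

B: The chlorobenzoyl amide passes over a 6.3 kcal/mol barrier for molecule B. The end of molecule B lies 1.2 kcal/mol above the start. Its figures include a barrier of 5.1 kcal/mol for the way back of molecule B.

A: Before the turn C9 of molecule B stands on the side of O12, and after the turn C8 does. At the saddle point the torsion O12-C13-N7-C9 of molecule B comes to 64°; it is about 15° before the turn and about 135° after the turn. The torsion angle O12-C13-N7-C8 of molecule B is about -150° before the turn, -63° in the transition structure and about -15° after the turn. At the saddle point both groups on N7 of molecule B lean toward O12, one on each face of the carbonyl plane.

B: C13-N7 of molecule B is 1.36 Å before the turn, 1.43 Å at the saddle point and 1.38 Å after the turn. C13-O12 of molecule B goes from 1.22 Å before the turn to 1.21 Å at the saddle and to 1.22 Å after the turn. The total of the bond angles around N7 of molecule B moves from 358° through about 335° at the transition state to 354°.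

A: The aromatic ring takes part as well. A turn about C13-C11 of molecule B comes with the motion. Before the turn the twist about C13-C11 (zero when flat) of molecule B is about 65°, at the transition state about 5°, after the turn about 45°.

B: What stands behind these energies? OrbMol v2 approximates ωB97M-V with def2-TZVPD.

A: How far did the search go?

B: One transition state was located per molecule, and more may exist.

A: Then set the barriers side by side.

B: Molecule B passes over a barrier 9.9 kcal/mol lower than that of molecule A.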